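How high is the barrier of this step, and which number does that phrase name?

In `CS(=O)(=O)[N:7]=[N+:2]=[N-:6]` the methylsulfonyl group sits on N7, next to the central nitrogen N2, which bears the formal positive charge, and the terminal nitrogen N6 bears the formal negative charge. In `O=C(C(F)(F)F)[CH:8]=[CH2:5]` the carbonyl group with its trifluoromethyl group sits on C8, and C5 is a methylene end. As drawn, the step reads `CS(=O)(=O)[N:7]=[N+:2]=[N-:6].O=C(C(F)(F)F)[CH:8]=[CH2:5]>>CS(=O)(=O)[N:7]1[N:2]=[N:6][C@@H:8](C(=O)C(F)(F)F)[CH2:5]1`. As drawn, from left to right, this step is a 1,3-dipolar cycloaddition of an azide to an alkene. Two bonds form, N7-C5 and N6-C8, and N7, N2, N6, C8 and C5 close into a ring of five atoms. C5-C8 drops to a single bond, and N7-N2 drops to a single bond.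

Two questions stay open: in which kind of energy is the barrier given, and from which starting point is it counted? The level is ωB97M-V/def2-TZVP//B3LYP-D3(BJ)/def2-SVP in the gas phase, the energies are given in electronic energy and a barrier is counted from the separated molecules, unless something else is named. On that convention the step carries a 14.9 kcal/mol barrier in electronic energy above the separated molecules at ωB97M-V/def2-TZVP//B3LYP-D3(BJ)/def2-SVP in the gas phase. Zero-point energy comes next, and with it the step carries a 16.2 kcal/mol barrier in electronic energy with zero-point energy above the separated molecules at ωB97M-V/def2-TZVP//B3LYP-D3(BJ)/def2-SVP in the gas phase. What does enthalpy do to this value? At B3LYP-D3(BJ)/def2-SVP in the gas phase, enthalpy in place of electronic energy moves the barrier, counted from the separated molecules, by 0.7 kcal/mol: the two values count as about the same.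

The free energy of activation is the difference in free energy between the saddle point and the starting point of the count, the quantity that enters the rate constant. Its plain harmonic form gives a 30.0 kcal/mol barrier in free energy (harmonic, 1 atm) above the separated molecules at ωB97M-V/def2-TZVP//B3LYP-D3(BJ)/def2-SVP in the gas phase. The treatment of the low modes is the next setting, and it brings a 30.5 kcal/mol barrier in free energy (low modes after Grimme, 1 atm) above the separated molecules at ωB97M-V/def2-TZVP//B3LYP-D3(BJ)/def2-SVP in the gas phase. Changing the standard state gives a 28.1 kcal/mol barrier in free energy (harmonic, 1 M) above the separated molecules at ωB97M-V/def2-TZVP//B3LYP-D3(BJ)/def2-SVP in the gas phase for the harmonic form. With the low modes treated as before, the step has a 28.6 kcal/mol barrier in free energy (low modes after Grimme, 1 M) above the separated molecules at ωB97M-V/def2-TZVP//B3LYP-D3(BJ)/def2-SVP in the gas phase.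

The zero of all these values has been the separated molecules. The two partners also form a complex at the reactant end of the path, and that minimum is a starting point of its own. From there the step shows a 22.1 kcal/mol barrier in electronic energy above the complex of the two partners at ωB97M-V/def2-TZVP//B3LYP-D3(BJ)/def2-SVP in the gas phase. The free energy with the low modes treated and the molar standard state comes to a 24.0 kcal/mol barrier in free energy (low modes after Grimme, 1 M) above the complex of the two partners at ωB97M-V/def2-TZVP//B3LYP-D3(BJ)/def2-SVP in the gas phase. How far apart do the two zeros lie? Counted from the complex of the two partners the barrier in electronic energy at B3LYP-D3(BJ)/def2-SVP in the gas phase is 11.2 kcal/mol higher than counted from the separated molecules. Keep basis-set superposition in mind: with a double-zeta basis, partners that sit close use each other's basis functions, so the complex and the saddle point both come out a few kcal/mol too low relative to the separated molecules.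

Where does the step lead? The step has a reaction energy that comes to -16.6 kcal/mol in electronic energy between the minima at the two ends of the path at ωB97M-V/def2-TZVP//B3LYP-D3(BJ)/def2-SVP in the gas phase. The path has a reaction energy that comes to -10.7 kcal/mol in electronic energy between the minima at the two ends of the path at B3LYP-D3(BJ)/def2-SVP in the gas phase.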